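Student: Here is a step, `COC[C@@H:7]1[CH:5]=[CH:1][CH2:2][S:6]1(=O)=O>>COC/[CH:7]=[CH:5]/[CH:1]=[CH2:2].O=[S:6]=O`: how do I read its two sides, and what does the count of molecules on them tell me?

Tutor: The bonds that have to break are C7-S6 and C2-S6. In the same step C7-C5 rises to a double bond, C1-C2 rises to a double bond, and C5-C1 drops to a single bond. As drawn, from left to right, this step is a cheletropic loss of sulfur dioxide from a 3-sulfolene to a diene. Let us take the two sides in turn. The left side holds a single molecule, a cyclic sulfone whose ring has five atoms, one sulfur and four carbons, with two oxygens on the sulfur. Its one carbon-carbon double bond is C5-C1. The two carbons bonded to S6 differ as drawn. C7 is a stereocentre and carries the methoxymethyl group, whereas C2 is a methylene carbon with two hydrogens. The right side holds two separate molecules. One is the open-chain diene, with its four chain carbons in the order C7, C5, C1, C2. C2 is its methylene end, and C7 is the end that carries the methoxymethyl group. The stereocentre at C7 is gone, and the new double bond C7-C5 is drawn trans. The second molecule is sulfur dioxide, built around S6 and its two oxygens.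

Throughout this class one molecule becomes two; both reaction energies are taken between the separate, relaxed molecules of the two sides, the reactant side's energy being taken off the product side's; a single level serves throughout, B3LYP-D3(BJ)/def2-SVP in the gas phase, for geometries and harmonic frequencies too; free energies are for ideal gases at 298.15 K, each species at 1 atm. For this step the calculation gives a reaction energy of 8.8 kcal/mol in electronic energy and of -8.6 kcal/mol in free energy: its correction is -17.4 kcal/mol. By itself the entropy term is -14.8 kcal/mol: each of the two products has translation and rotation of its own, where the one reactant had a single share; the remaining -2.6 kcal/mol of the correction comes from zero-point energy and thermal enthalpy. Across all classes, over 8,144 computed steps in which one molecule becomes two (none larger than 24 non-hydrogen atoms), the corrections have their median at -15.1 kcal/mol; -17.1 kcal/mol to -13.3 kcal/mol holds four in five; for a similar step of a class not counted here: take 15.1 kcal/mol off its electronic reaction energy; margin 2.0 kcal/mol. That margin comes from the steps counted, most of which lose a small molecule, and does not hold for every class: many steps that split a molecule take off about 18 kcal/mol. Narrowed to this class (493 counted steps) the median correction is -16.5 kcal/mol and four in five fall between -17.4 kcal/mol and -15.9 kcal/mol; the step told here stands at the lower end of that range. The reaction energy in free energy of a further step of this class is estimated by its electronic reaction energy less 16.5 kcal/mol, the margin being 0.9 kcal/mol (how far that range reaches from its median); such a margin covers the correction alone and says nothing of how accurate either reaction energy is. On this step the coarser rule gives -6.3 kcal/mol against -8.6 kcal/mol computed: 2.3 kcal/mol apart, outside the coarser rule's margin of 2.0 kcal/mol. Worked with the class's median, 8.8 kcal/mol less 16.5 kcal/mol comes to -7.7 kcal/mol, 0.9 kcal/mol from the computed -8.6 kcal/mol, inside the class's margin of 0.9 kcal/mol; of the two the class's rule lands nearer. With the geometries unchanged, a better level, ωB97M-V/def2-TZVP, gives this step an electronic reaction energy of +17.3 kcal/mol.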